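`C[C:8](=O)[O:1]/[C:2](C)=[N:6]/c1cccnc1`

Which bonds have to be made and broken here? Read N6-C8 and O1-C8 off the drawing: `C[C:8](=O)[O:1]/[C:2](C)=[N:6]/c1cccnc1>>C[C:8](=O)[N:6](c1cccnc1)[C:2](C)=[O:1]`. As drawn, from left to right, this step is a Mumm rearrangement.

What do you have on the left? The reactant is an isoimide. Its C2 carries a methyl group, a single bond to O1 and a double bond to N6. O1 also holds an acetyl group, whose carbonyl carbon is C8, and C8 carries a methyl group and a doubly bonded oxygen. N6 holds a pyridine ring, attached through a ring carbon with one further carbon between it and the ring nitrogen. And on the right? The product is an imide, with two acetyl groups on N6, one through C2 and one through C8, beside the ring. Which bonds are new and which are gone? N6-C8 forms and O1-C8 breaks: C8 passes from O1 to N6. What happens between C2 and its two neighbours? C2-O1 rises to a double bond, and C2-N6 drops to a single bond. The carbonyl oxygen at C2 in the product is O1, the atom that held C8 on the left.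

All energies are electronic energies in the gas phase; a reaction energy is the difference between the reactant and the product, each at its lowest located minimum; only the level of the energy changes: the geometries are those of B3LYP-D3(BJ)/def2-SVP. For this step the calculation gives a reaction energy of -13.7 kcal/mol at B3LYP-D3(BJ)/def2-SVP and of -11.5 kcal/mol at B3LYP-D3(BJ)/def2-TZVP: a shift of +2.2 kcal/mol. Within the class, over 147 counted steps, the median shift is +2.1 kcal/mol and eight of ten fall between +1.2 kcal/mol and +2.8 kcal/mol; among those counted, this step lies inside that span. As to a further step of the class, add 2.1 kcal/mol to its reaction energy at B3LYP-D3(BJ)/def2-SVP to estimate the one at B3LYP-D3(BJ)/def2-TZVP, with a margin of 0.9 kcal/mol, that span's farthest reach from its median; that margin is on the change of level alone. Applied to this step, the rule turns -13.7 kcal/mol into -11.6 kcal/mol (plus 2.1 kcal/mol), where B3LYP-D3(BJ)/def2-TZVP gives -11.5 kcal/mol, a gap of 0.1 kcal/mol, inside the margin.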